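On seeing `[CH2:3]=[S+:2][O-:7].C/[CH:1]=[CH:4]\C=O>>C[C@@H:1]1[CH2:3][S:2][O:7][C@@H:4]1C=O`, the forecaster thought of the sulfine as a dipole with C3 and O7 at its two ends and S2 in the middle. The step drawn here, read from left to right, is a 1,3-dipolar cycloaddition of a sulfine (a thiocarbonyl oxide) to an alkene. Partner A is `[CH2:3]=[S+:2][O-:7]`, which bears S2, C3 and O7, and partner B is `C/[CH:1]=[CH:4]\C=O`, which bears C1 and C4.

Read straight off the drawing, the step joins C3 to C1 and O7 to C4, so two bonds form. The new ring has five atoms, running from C1 to C3, S2, O7 and C4 and back to C1. C3-S2 drops to a single bond, and C1-C4 drops to a single bond. Sulfur forms no new bond and simply becomes a ring atom. On the left side of the drawing sulfur carries a formal positive charge and oxygen a formal negative charge, and the product as drawn has no formal charges. The methyl group stays on C1 and the formyl group stays on C4.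

The forecaster reasoned that C3 would carry much of the negative charge of the three-atom unit. It reasoned that the aldehyde would polarise the alkene of partner B. In the forecaster's view C1 would be the electrophilic carbon and C4 comparatively electron rich. The forecaster expected the attack of C3 on C1 to drive the approach. The forecaster argued that O7 would be the poorer donor and that C4 would be the less electrophilic carbon. It concluded that the O7-C4 distance would stay longer than the C3-C1 distance at the transition state. From these points the forecaster guessed one length for each forming bond. The forecaster judged partner A a reactive dipole and partner B a good match for it, and it reasoned from there to a guess for the climb out of the weakly bound complex. The forecaster concluded that the transition state would be central, since one bond would be fairly well formed and the other clearly not.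

The calculation follows the exo approach with the formyl group s-cis to the C1-C4 double bond, and the reacting atoms form a ring of five atoms. Start with the carbon-carbon contact. The optimised structure has C3-C1 at 2.03 Å at the transition state. The forecast of 2.20 Å for C3-C1 is 0.17 Å longer than the calculated value. Over on the oxygen side, the same structure shows O7-C4 at 2.45 Å. The forecast of 2.40 Å for O7-C4 is 0.05 Å shorter than the calculated value and counts as a hit. For comparison, the ring closes with C3-C1 at 1.54 Å at the product end of the path and O7-C4 at 1.42 Å.

Bonding is the next question. By bond order is meant the Wiberg bond order in the IAO basis, by charge the IAO charge, at B3LYP-D3(BJ)/def2-SVP. The bond order of O7-C4 at the transition state, 0.23, is smaller than that of C3-C1, 0.49. C3-C1 has covered 49% of the way to its product bond order at the transition state, and O7-C4 has covered 24% of the way to its product bond order. Along the path the bonds change in one stage, with a synchronicity of 0.65 at the transition state. The old bonds of the two partners show a bond order of 1.29 for C3-S2 at the transition state, a bond order of 1.41 for C1-C4 and a bond order of 1.21 for S2-O7. The two forming bonds have made 36% of their change in bond order on average. The blind forecast that the transition state would be central does not hold: the transition state is early.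

The energy side comes next. Energies are given in electronic energy at ωB97M-V/def2-TZVP//B3LYP-D3(BJ)/def2-SVP in the gas phase, unless something else is named, and a barrier is counted from the complex of the two partners. Over the whole step the calculation gives a reaction energy of -27.9 kcal/mol in electronic energy between the minima at the two ends of the path at ωB97M-V/def2-TZVP//B3LYP-D3(BJ)/def2-SVP in the gas phase. The frontier orbitals come before the cost of the climb. Partner A has the HOMO of partner A at -7.3 eV at B3LYP-D3(BJ)/def2-SVP and the LUMO of partner A at -2.3 eV at B3LYP-D3(BJ)/def2-SVP. Partner B has the HOMO of partner B at -6.9 eV at B3LYP-D3(BJ)/def2-SVP and the LUMO of partner B at -1.9 eV at B3LYP-D3(BJ)/def2-SVP. The gap from the HOMO of partner B to the LUMO of partner A at B3LYP-D3(BJ)/def2-SVP, 4.6 eV, is smaller than the gap from the HOMO of partner A to the LUMO of partner B at B3LYP-D3(BJ)/def2-SVP, 5.4 eV.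

Each partner pays to reach its shape at the transition state. The electronic distortion energy of partner A at B3LYP-D3(BJ)/def2-SVP in the gas phase, 12.7 kcal/mol, and that of partner B, 11.9 kcal/mol, are about the same. Set against that stands an electronic interaction energy of -16.4 kcal/mol between the two distorted partners at the transition state at B3LYP-D3(BJ)/def2-SVP in the gas phase. The 12.7 kcal/mol of electronic energy to distort partner A, the 11.9 kcal/mol of electronic energy to distort partner B and the electronic interaction energy of -16.4 kcal/mol between them add up to the barrier of 8.2 kcal/mol in electronic energy above the separated molecules at B3LYP-D3(BJ)/def2-SVP in the gas phase. Finally the calculation arrives at a barrier of 25.2 kcal/mol in electronic energy above the complex of the two partners at ωB97M-V/def2-TZVP//B3LYP-D3(BJ)/def2-SVP in the gas phase. The blind forecast of 16.0 kcal/mol for the barrier in electronic energy above the complex of the two partners at ωB97M-V/def2-TZVP//B3LYP-D3(BJ)/def2-SVP in the gas phase lies 9.2 kcal/mol under the calculated value.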